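Which bonds have to be made and broken in the step `Cl/[CH:2]=[CH:5]/[CH:7]=[CH2:1].C1CC1[CH:6]=[O:8]>>Cl[C@H:2]1[CH:5]=[CH:7][CH2:1][O:8][C@H:6]1C1CC1`, and what sits at the reacting atoms?

As drawn, from left to right, this step is a hetero-Diels-Alder reaction of a diene with a heterodienophile.

C2-C6 forms. C1-O8 forms. C2-C5 drops to a single bond. C7-C1 drops to a single bond. C6-O8 drops to a single bond. C5-C7 rises to a double bond.

The left side holds two molecules. The diene `[CH2:1]=[CH:7]/[CH:5]=[CH:2]/Cl` is a chain of four carbons in the order C2, C5, C7, C1. C2 carries the chlorine atom and one hydrogen, and as drawn the chlorine stands trans to C7 across C2-C5. C1 is a methylene end. The heterodienophile `[O:8]=[CH:6]C1CC1` is cyclopropanecarbaldehyde: C6 is the aldehyde carbon, carrying one hydrogen and the cyclopropyl group, and O8 is its oxygen.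

The right side holds one molecule, the product `Cl[C@H:2]1[CH:5]=[CH:7][CH2:1][O:8][C@H:6]1C1CC1`. It is a six-membered ring of five carbons and one oxygen, with the atoms in the order C2, C5, C7, C1, O8, C6. C2 bears the chlorine atom and its ring neighbour C6 bears the cyclopropyl group. Both are stereocentres, each drawn with a defined configuration.

The energies are electronic, in the gas phase; the geometries come from B3LYP-D3(BJ)/def2-SVP and stay the same at both levels; by reaction energy is meant the difference between the separate, relaxed molecules of the two sides.

This step's reaction energy reads -23.1 kcal/mol at B3LYP-D3(BJ)/def2-SVP and -15.6 kcal/mol at B3LYP-D3(BJ)/def2-TZVP: a shift of +7.5 kcal/mol.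

Over 648 counted steps of this class, shifts run from +4.2 kcal/mol to +7.8 kcal/mol in eight cases of ten, with a median of +6.6 kcal/mol; among those counted, this step lies inside that span.

As to a further step of the class, add 6.6 kcal/mol to its reaction energy at B3LYP-D3(BJ)/def2-SVP to estimate the one at B3LYP-D3(BJ)/def2-TZVP; the margin is 2.4 kcal/mol, as far as that span reaches from the median; such a margin covers the move from one level to the other and says nothing of the error left at the second.

For this step the rule yields -23.1 kcal/mol plus 6.6 kcal/mol, that is -16.5 kcal/mol; at B3LYP-D3(BJ)/def2-TZVP the calculation gives -15.6 kcal/mol, 0.9 kcal/mol away, inside the margin. On the same geometries the more reliable ωB97M-V/def2-TZVP gives this step a reaction energy of -23.9 kcal/mol.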